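`CC(=O)[C:5]#[N+:6][O-:8].C[C:1]#[C:7]C1CCC1`

What do the two molecules of this step become, and what does its reaction energy come to?

The ring in which the bonds change has five atoms, C5, N6, O8, C7 and C1, and the reaction as drawn is `CC(=O)[C:5]#[N+:6][O-:8].C[C:1]#[C:7]C1CCC1>>CC(=O)[c:5]1[n:6][o:8][c:7](C2CCC2)[c:1]1C`. As drawn, from left to right, this step is a 1,3-dipolar cycloaddition of a nitrile oxide to an alkyne.

The nitrile oxide `CC(=O)[C:5]#[N+:6][O-:8]` supplies C5, N6 and O8. C5 is triple-bonded to N6, N6 bears a positive formal charge, and O8 bears a negative one. An acetyl group sits on C5. The alkyne `C[C:1]#[C:7]C1CCC1` supplies C1 and C7, joined by a triple bond; C1 carries a methyl group and C7 a cyclobutyl ring. The product `CC(=O)[c:5]1[n:6][o:8][c:7](C2CCC2)[c:1]1C` is a single molecule, an isoxazole, whose ring closes through two new bonds. C5-C1 forms between the acetyl-bearing carbon and the methyl-bearing carbon. O8-C7 forms between the oxygen and the cyclobutyl-bearing carbon. No bond is broken outright in the drawing: C5-N6 and C1-C7, each triple on the reactant side, are ring bonds of the product, each a double bond when the ring is drawn with localised bonds. The formal charges on N6 and O8 are absent from the product.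

A reaction energy here is the product side's energy less the reactant side's, taken between the separate, relaxed molecules of the two sides; everything here is at B3LYP-D3(BJ)/def2-SVP in the gas phase, the geometries and harmonic frequencies too; throughout this class two molecules become one; each species counts as an ideal gas at 1 atm, 298.15 K. The electronic reaction energy of this step, -84.3 kcal/mol, becomes -64.2 kcal/mol in free energy: the correction amounts to +20.1 kcal/mol. Two molecules end as one, so free motion has turned into vibration: the entropy term alone comes to +17.0 kcal/mol; beside the entropy term stands +3.1 kcal/mol of zero-point energy and thermal enthalpy. Taking every class together, over 22,021 computed steps in which two molecules become one, none larger than 28 non-hydrogen atoms, around a median of +18.1 kcal/mol, four in five of the corrections lie from +16.1 kcal/mol to +19.7 kcal/mol; so a step of no known class is estimated by its electronic reaction energy plus 18.1 kcal/mol, with 2.0 kcal/mol as the margin. The margin is too narrow for some kinds of joining, though, whose correction is only about 15 kcal/mol. Within the class, over 231 counted steps, the correction has its median at +18.6 kcal/mol; +17.1 kcal/mol to +20.4 kcal/mol holds four of five; this step lies inside that range. On a further step of the class the estimate of the reaction energy in free energy is its electronic reaction energy plus 18.6 kcal/mol, give or take 1.8 kcal/mol, that range's farthest reach from its median; both margins are on the correction between the two kinds of energy, neither on the level's own error. For this step the coarser estimate is -66.2 kcal/mol, the computed value -64.2 kcal/mol: 2.0 kcal/mol away, inside the coarser rule's margin of 2.0 kcal/mol. Worked with the class's median, -84.3 kcal/mol plus 18.6 kcal/mol comes to -65.7 kcal/mol, 1.5 kcal/mol from the computed -64.2 kcal/mol, inside the class's margin of 1.8 kcal/mol; of the two the class's rule lands nearer.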